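The ring of six reacting atoms at the saddle point belongs to this reaction: `[H]/[N:5]=[C:6](/C)N.C/[N:3]=[CH:7]/[NH2:1]>>[H]/[N:1]=[CH:7]\[N:3](C)[NH:5][CH:6](C)N`. Going round that ring at the saddle point, we pass N1, C7, N3, N5, C6 and H1, and H1 closes the loop to N1.

Start with the drawn partners. In `C/[N:3]=[CH:7]/[NH2:1]`, N3 carries the methyl group and a double bond to C7, while C7 also bears N1, an amino nitrogen that holds H1. In `[H]/[N:5]=[C:6](/C)N`, C6 carries a methyl group and an amino group, and it has a double bond to N5.

Now compare the product. N3-N5 forms, which joins the two partners nitrogen to nitrogen. H1-C6 forms as well, and N1-H1 breaks. C6-N5 drops to a single bond, C7-N3 drops to a single bond, and N1-C7 rises to a double bond. That is every change the drawing asks for, all in the same step.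

In the calculation, the saddle point and the minima on both sides were optimised at B3LYP-D3(BJ)/def2-SVP. Every other level here is a single point on those geometries. As someone who has to read such a figure, I have two questions. How high does this saddle point stand above the two separated molecules? And what does each other level give for the same saddle point, with what shift against the geometry's own level?

What follows is electronic energy at B3LYP-D3(BJ)/def2-SVP in the gas phase wherever nothing else is named, with each barrier counted from the separated molecules. The step faces a barrier of 65.3 kcal/mol in electronic energy above the separated molecules at B3LYP-D3(BJ)/def2-SVP in the gas phase.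

Next comes the level that shares its basis set with the geometry's own level. On the same geometries, the step faces a barrier of 71.9 kcal/mol in electronic energy above the separated molecules at B3LYP/def2-SVP//B3LYP-D3(BJ)/def2-SVP in the gas phase. In electronic energy in the gas phase, the change from B3LYP-D3(BJ)/def2-SVP to B3LYP/def2-SVP//B3LYP-D3(BJ)/def2-SVP raises the barrier, counted from the separated molecules, by 6.6 kcal/mol.

Two levels remain, and they have a basis set of their own in common. The first of this pair gives a barrier of 74.7 kcal/mol in electronic energy above the separated molecules at M06-2X/def2-TZVP//B3LYP-D3(BJ)/def2-SVP in the gas phase. In electronic energy in the gas phase, the change from B3LYP-D3(BJ)/def2-SVP to M06-2X/def2-TZVP//B3LYP-D3(BJ)/def2-SVP raises the barrier, counted from the separated molecules, by 9.3 kcal/mol.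

The second of the pair gives a barrier of 73.9 kcal/mol in electronic energy above the separated molecules at ωB97M-V/def2-TZVP//B3LYP-D3(BJ)/def2-SVP in the gas phase. In electronic energy in the gas phase, the change from B3LYP-D3(BJ)/def2-SVP to ωB97M-V/def2-TZVP//B3LYP-D3(BJ)/def2-SVP raises the barrier, counted from the separated molecules, by 8.6 kcal/mol.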